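`C[N:4]=[N+:7]=[N-:2].CC/[CH:8]=[CH:9]/C=O`

Two bonds have to be made: N4-C9 forms and N2-C8 forms, and as drawn no bond breaks. The partners are the methyl azide `C[N:4]=[N+:7]=[N-:2]` and the unsaturated aldehyde `CC/[CH:8]=[CH:9]/C=O`. In the azide, N4 bears the methyl group, N7 is the middle nitrogen with the formal positive charge, and N2 is the terminal nitrogen with the formal negative charge. In the aldehyde, C8 bears the ethyl group and C9 bears the formyl group. The methyl-bearing nitrogen is joined to the formyl-bearing carbon, and the terminal nitrogen to the ethyl-bearing carbon. As the drawn structures show, C9-C8 drops to a single bond and N4-N7 drops to a single bond, while both formal charges vanish. The product `CC[C@@H]1N=NN(C)[C@H]1C=O` is a ring of five members holding three nitrogens and two carbons.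

At the saddle point the reacting atoms form a ring of five atoms, and the formyl group is turned s-trans to the reacting double bond beside it. This saddle point and the minima on both sides were optimised at B3LYP-D3(BJ)/def2-SVP in the gas phase; every other level enters as a single point on those geometries. How high is the barrier at the level of the geometries? What does each of the other levels give for the same step? By how much does each differ from the geometries' own level?

An energy needs its convention: barriers are counted from the separated molecules; unless something else is named they are given in electronic energy, in the gas phase, at B3LYP-D3(BJ)/def2-SVP. For the approach of azide and aldehyde the calculation yields a 13.2 kcal/mol barrier in electronic energy above the separated molecules at B3LYP-D3(BJ)/def2-SVP in the gas phase. With the next level the single points lead to a 16.0 kcal/mol barrier in electronic energy above the separated molecules at M06-2X/6-31G(d)//B3LYP-D3(BJ)/def2-SVP in the gas phase. The remaining level assigns the step an 18.0 kcal/mol barrier in electronic energy above the separated molecules at M06-2X/6-311+G(d,p)//B3LYP-D3(BJ)/def2-SVP in the gas phase.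

The reaction energies come in the same order of levels. Ring closure is computed with a -24.9 kcal/mol reaction energy in electronic energy between the separate, relaxed molecules of the two sides at B3LYP-D3(BJ)/def2-SVP in the gas phase. Next stands a -32.9 kcal/mol reaction energy in electronic energy between the separate, relaxed molecules of the two sides at M06-2X/6-31G(d)//B3LYP-D3(BJ)/def2-SVP in the gas phase. The third value is a -29.3 kcal/mol reaction energy in electronic energy between the separate, relaxed molecules of the two sides at M06-2X/6-311+G(d,p)//B3LYP-D3(BJ)/def2-SVP in the gas phase.

Now the shifts of the barrier. Set against B3LYP-D3(BJ)/def2-SVP, M06-2X/6-31G(d)//B3LYP-D3(BJ)/def2-SVP raises the barrier, counted from the separated molecules, by 2.8 kcal/mol, both in electronic energy in the gas phase. Set against B3LYP-D3(BJ)/def2-SVP, M06-2X/6-311+G(d,p)//B3LYP-D3(BJ)/def2-SVP raises the barrier, counted from the separated molecules, by 4.7 kcal/mol, both in electronic energy in the gas phase.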